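`Cl/[CH:8]=[CH:5]/[CH2:3][N:6]=[N+:1]=[N-:7]`

The bonds at issue, N7-C8 and N6-C3, belong to this reaction: `Cl/[CH:8]=[CH:5]/[CH2:3][N:6]=[N+:1]=[N-:7]>>Cl[C@H:8]([N:7]=[N+:1]=[N-:6])[CH:5]=[CH2:3]`. The step drawn here, read from left to right, is a [3,3]-sigmatropic shift of an allylic azide (Winstein rearrangement). The reactant is an alkene with an azide group on its methylene carbon C3, and the chlorine stands on the other alkene carbon, C8, with the double bond drawn so that chlorine and C3 lie trans across it. The product is an isomer of the reactant: a terminal alkene with its methylene end at C3, in which chlorine and azide share the saturated carbon C8, drawn as a stereocentre of defined configuration. N7-C8 is the new bond on the product side, and N6-C3 is gone from it. C5-C8 drops to a single bond, and C3-C5 rises to a double bond. N6, the azide nitrogen attached to carbon in the reactant, is the terminal nitrogen of the product; N7, terminal in the reactant, is the nitrogen attached to carbon in the product. The formal negative charge, drawn on N7 in the reactant, is drawn on N6 in the product. Throughout this class one molecule becomes another; for both reaction energies the reactant side's energy is taken off the product side's: a difference between the reactant and the product, each at its lowest located minimum; the geometries, the harmonic frequencies and the energies all come from one level, B3LYP-D3(BJ)/def2-SVP in the gas phase. In electronic energy the reaction energy is -0.6 kcal/mol, with zero-point energy -0.9 kcal/mol: this step's correction comes to -0.3 kcal/mol. Every vibration keeps some energy even at absolute zero, its zero-point energy; as many molecules leave as entered, and what changes is how stiff the vibrations are. Class aside, over 14,077 computed steps in which one molecule becomes another, none larger than 26 non-hydrogen atoms, the correction has a median of 0.0 kcal/mol, and four in five lie between -0.9 kcal/mol and +1.8 kcal/mol; without a class to go by, the estimate is the electronic reaction energy itself, give or take 1.8 kcal/mol. The 108 steps counted for this class have their median correction at -0.5 kcal/mol, and four in five of the corrections lie between -0.9 kcal/mol and -0.3 kcal/mol; this step lies at the upper end of that range. The finer rule puts the reaction energy with zero-point energy of a further step of the class at its electronic reaction energy less 0.5 kcal/mol, margin 0.4 kcal/mol (how far that range reaches from its median); a margin here is on the correction alone, not on the reaction energy's own accuracy. Worked on this step, the rule by the count of molecules keeps -0.6 kcal/mol; computed: -0.9 kcal/mol; 0.3 kcal/mol apart, inside the count's margin of 1.8 kcal/mol. With the class known, -0.6 kcal/mol less 0.5 kcal/mol comes to -1.1 kcal/mol, which leaves 0.2 kcal/mol to the computed -0.9 kcal/mol, inside the class's margin of 0.4 kcal/mol; the nearer estimate is the class's.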